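`COC(=O)[C:9]1=[C:8](c2cccc(Cl)c2)[C@H:5]2O[C@@H:4]1[CH:6]=[CH:3]2`

The bonds that have to be made and broken are C5-C3 and C4-C6, which break, and C5-C8, C9-C4, C6-C3 and C8-C9, which change their order, in the reaction `COC(=O)[C:9]1=[C:8](c2cccc(Cl)c2)[C@H:5]2O[C@@H:4]1[CH:6]=[CH:3]2>>COC(=O)[c:9]1[c:8](-c2cccc(Cl)c2)[cH:5]o[cH:4]1.[CH:3]#[CH:6]`. The step drawn here, read from left to right, is a retro-Diels-Alder loss of an alkyne from a 7-oxanorbornadiene to a furan. The reactant `COC(=O)[C:9]1=[C:8](c2cccc(Cl)c2)[C@@H:5]2[CH:3]=[CH:6][C@H:4]1O2` is a bicycle of seven ring atoms. C4 and C5 are its bridgeheads, each bearing one hydrogen, and three bridges join them: a single oxygen atom, the C6-C3 double bond and the C8-C9 double bond. C6 is bonded to C4 and C3 to C5, and each of these two alkene carbons bears one hydrogen. On the other alkene bridge, C9 is bonded to C4 and bears the methyl ester group, while C8 is bonded to C5 and bears a phenyl ring with chlorine at a meta position. The two substituents therefore stand on neighbouring carbons of one bridge, and the four atoms of the two breaking bonds bear hydrogen alone beyond their ring bonds. Two bonds break, C5-C3 and C4-C6, and both join a bridgehead to the unsubstituted bridge. No bond between separate atoms is drawn as forming. C5-C8 and C9-C4, single in the reactant, each rise to a double bond, and C8-C9 drops to a single bond. Both bonds to the bridging oxygen stay in place. The step gives two molecules: the furan `COC(=O)c1cocc1-c1cccc(Cl)c1`, whose new ring carries the ester and the chlorophenyl group on its two carbons remote from oxygen, and acetylene `[CH:3]#[CH:6]`, with a new triple bond between C6 and C3. The geometries come from B3LYP-D3(BJ)/def2-SVP; the barriers, electronic energies in the gas phase, count from the reactant at its lowest located minimum. Between B3LYP-D3(BJ)/def2-SVP and B3LYP-D3(BJ)/def2-TZVP this step's barrier moves by -2.5 kcal/mol: from 39.8 kcal/mol to 37.3 kcal/mol. The class's own record, 193 steps computed alike: a median move of -1.6 kcal/mol, eight of ten from -2.4 kcal/mol to -1.2 kcal/mol: this step lies under the lower end of that span. A next step of this class computed alike: its barrier at B3LYP-D3(BJ)/def2-SVP plus the class's median, give or take 0.8 kcal/mol, is what to expect at B3LYP-D3(BJ)/def2-TZVP: it held in eight of ten or more of these steps. For this step the sum is 38.2 kcal/mol and the barrier at B3LYP-D3(BJ)/def2-TZVP 37.3 kcal/mol: 0.9 kcal/mol apart, outside the allowance; without the median added the miss is 2.5 kcal/mol; this step is one of the 193 steps counted.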